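`C[N:6]=[N+:8]=[N-:2].Fc1cc(F)cc([C:5]#[CH:4])c1>>C[n:6]1[n:8][n:2][c:5](-c2cc(F)cc(F)c2)[cH:4]1`

`C[N:6]=[N+:8]=[N-:2].c1coc([C:5]#[CH:4])n1>>C[n:6]1[n:8][n:2][c:5](-c2ncco2)[cH:4]1`

The two reactions drawn here belong to one class: read from left to right, each is a 1,3-dipolar cycloaddition of an azide to an alkyne.

Same in both reactions: the azide is methyl azide, a chain of three nitrogens with the methyl group on N6, N8 in the middle and N2 at the free end. The other partner is a terminal alkyne in both, with hydrogen on C4 and the varied group on C5. Two bonds form, N6-C4 and N2-C5, and no bond breaks as drawn. C4-C5 is a triple bond in the alkyne and a ring bond in the product. The one thing that differs is the group on C5. In the 3,5-difluorophenyl member it is a benzene ring joined to C5 through one ring carbon, with a fluorine on each of the two positions meta to that carbon. In the oxazol-2-yl member it is a five-membered ring holding one oxygen and one nitrogen, joined to C5 through the ring carbon between those two atoms. Either way, the group stands directly on an atom of the new N2-C5 bond. Each product is a five-membered triazole ring of N6, N8, N2, C5 and C4, with methyl on N6, hydrogen on C4 and the group on C5.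

For either member a barrier is the height above the separated molecules; no structure is optimised anew for either level: the geometries are those of B3LYP-D3(BJ)/def2-SVP; the numbers compared are electronic energies in the gas phase; two barriers that lie 1.0 kcal/mol or less apart count as too close to call.

At B3LYP-D3(BJ)/def2-SVP one finds a barrier of 14.5 kcal/mol for the 3,5-difluorophenyl member and of 13.6 kcal/mol for the oxazol-2-yl member; the gap, 0.9 kcal/mol, is too close to call.

At ωB97M-V/def2-TZVP the barrier is 19.9 kcal/mol for the 3,5-difluorophenyl member and 18.5 kcal/mol for the oxazol-2-yl member: the oxazol-2-yl member has the lower one, by 1.4 kcal/mol.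

With the change of level the 3,5-difluorophenyl member's barrier moves by +5.4 kcal/mol and the oxazol-2-yl member's by +4.9 kcal/mol: the gap (the oxazol-2-yl member's barrier less the 3,5-difluorophenyl member's) goes from -0.9 kcal/mol to -1.4 kcal/mol and so moves by 0.5 kcal/mol.

With 420 pairs of 327 reactions of this class counted, the sizes of the moves have these medians: 6.0 kcal/mol for a barrier, 0.4 kcal/mol for a gap; for eight of ten gaps the move is 0.7 kcal/mol or less; 226 of the pairs have a gap that is called at B3LYP-D3(BJ)/def2-SVP: at ωB97M-V/def2-TZVP the order is kept in 192 of these, turned round in 1 and too close to call in 33; this pair is one of those counted.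

If a further pair of this class is in question, the gap at B3LYP-D3(BJ)/def2-SVP stands for the gap at ωB97M-V/def2-TZVP, give or take 0.7 kcal/mol in eight cases of ten; the barriers themselves move at least twice as far: 6.0 kcal/mol in the median against 0.4 kcal/mol; these numbers leave aside how near either level comes to the truth.

This pair's gap moves by 0.5 kcal/mol, within the 0.7 kcal/mol that eight of ten keep; the order of the two is too close to call at B3LYP-D3(BJ)/def2-SVP and called at ωB97M-V/def2-TZVP, with the oxazol-2-yl member the lower.

How often such an estimate holds was counted on some computed cases of the class; for further cases it may hold less often.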